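The ring in which the bonds change has five atoms at the saddle point, and the labels in `C/[N:5]=[N+:2](\C)[N-:3]C(=O)C(F)(F)F.CCO[C:6]#[CH:8]>>CCO[C:6]1=[CH:8][N:5](C)[N:2](C)[N:3]1C(=O)C(F)(F)F` mark them: N5, N2 and N3 of the nitrogen chain, C6 and C8 of the alkyne. As drawn, from left to right, this step is a 1,3-dipolar cycloaddition of an azimine to an alkyne.

The azimine is a chain of three nitrogens. N5 bears a methyl group and is joined to N2 by a double bond. N2, the middle atom, bears the second methyl group and the formal positive charge. N3, at the other end of the chain, bears the formal negative charge and a trifluoroacetyl group, attached through its carbonyl carbon. That group holds a carbon-oxygen double bond and a carbon with three fluorines on it.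

The alkyne is ethoxyacetylene, and the two ends of its triple bond are different. C6 bears the oxygen of the ethoxy group, and C8 bears a hydrogen.

Each end of the nitrogen chain bonds to one end of the alkyne. On one side, N5, with its methyl group, meets C8, the carbon with the hydrogen, and the new bond N5-C8 forms. On the other side, N3, with its trifluoroacetyl group, meets C6, the carbon with the ethoxy group, and the new bond N3-C6 forms. N5-N2 drops to a single bond, and C8-C6 drops to a double bond. N2-N3 is drawn as a single bond on both sides of the arrow.

The product is a neutral ring of five atoms, with three nitrogens in a row, the two new carbon-nitrogen bonds and no formal charges.

In this class two molecules meet at the saddle point; level, geometries and harmonic frequencies: B3LYP-D3(BJ)/def2-SVP; ideal gases, 298.15 K, 1 atm each; barriers count from the separated molecules. From electronic to Gibbs free energy a barrier adds three changes: zero-point energy, thermal enthalpy, and entropy times minus the temperature. In electronic energy 3.7 kcal/mol, in free energy 18.4 kcal/mol: this reaction's correction comes to +14.7 kcal/mol. By itself the entropy term is +14.4 kcal/mol: two molecules that moved freely are one unit at the saddle point, and that motion is now vibration. 338 reactions counted for the class: a median correction of +13.7 kcal/mol, four in five between +12.1 kcal/mol and +14.7 kcal/mol; here it lies at the upper end of that range. What to try on a further reaction of the class: add 13.7 kcal/mol, allow a margin of 1.6 kcal/mol; at least four cases in five stayed inside that. Here: 17.4 kcal/mol by the sum, 18.4 kcal/mol by the calculation: 1.0 kcal/mol apart, inside the margin.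

How often such an estimate holds was counted on some computed cases of the class; for further cases it may hold less often.

This step's electronic barrier is better taken from ωB97M-V/def2-TZVP, which on the same geometries gives 11.6 kcal/mol.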